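Groups first. The ketone `[O:5]=[C:2](C(F)F)C1OCCO1` carries two substituents on its carbonyl carbon C2: a difluoromethyl group and a dioxolane ring, bound through the ring carbon that stands between the two ring oxygens. That ring has five atoms, two oxygens and three carbons. The difluoromethyl carbon holds two fluorines and one hydrogen. The alcohol, methanol `[CH3:4][OH:3]`, has one carbon, C4, with three hydrogens, one of them named H4, and one oxygen, O3, with its hydrogen H3. The whole step as drawn: `[CH3:4][OH:3].FC(F)[C:2](C1OCCO1)=[O:5]>>[CH2:4]=[O:3].FC(F)[C@H:2](C1OCCO1)[OH:5]`.

As drawn, from left to right, this step is an uncatalysed transfer of two hydrogens from an alcohol to a carbonyl group.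

Four heavy atoms carry the changes: C4 and O3 on the methanol side, C2 and O5 on the ketone side. On the methanol side, H4-C4 breaks and O3-H3 breaks. C4 and O3 stay joined, and C4-O3 rises to a double bond. On the ketone side, H4-C2 forms, H3-O5 forms, and C2-O5 drops to a single bond. H4 passes from carbon to carbon and H3 from oxygen to oxygen. No bond of the dioxolane ring or of the difluoromethyl group stands among those that change. New on the right-hand side are formaldehyde `[CH2:4]=[O:3]` and the secondary alcohol `[OH:5][C@H:2](C(F)F)C1OCCO1`, whose C2 now bears the former H4 and the hydroxyl oxygen O5 beside its two original substituents, and is drawn with one defined configuration.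

The geometries come from B3LYP-D3(BJ)/def2-SVP; the barriers, electronic energies in the gas phase, count from the separated molecules. From M06-2X/def2-TZVP to ωB97M-V/def2-TZVP this step's barrier goes from 21.7 kcal/mol to 23.3 kcal/mol: by +1.6 kcal/mol. Of its class 123 steps are computed alike: for them that move has a median of +1.3 kcal/mol, and eight of ten lie between +1.0 kcal/mol and +1.6 kcal/mol: this step lies at the upper edge of that span. The barrier at M06-2X/def2-TZVP with the class's median added came within 0.3 kcal/mol of the barrier at ωB97M-V/def2-TZVP in eight of ten or more of these steps: allow for as much on a next step of the class. For this step the sum is 23.0 kcal/mol and the barrier at ωB97M-V/def2-TZVP 23.3 kcal/mol: 0.3 kcal/mol apart, within the allowance; without the median added the miss is 1.6 kcal/mol; this step is one of the 123 steps counted.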